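`C[C:4](C)(/[CH:9]=[CH:7]/c1cccnc1)[S:2][C:5]#[N:6]`

The question is how high the barrier of this step stands and which settings that number depends on.

In the reactant, C4 carries two methyl groups and S2, and S2 is joined to C5 of the cyano group, which ends in N6. C4 is also bonded to C9, and C9 is double-bonded to C7, which bears the pyridine ring. The step as drawn is `C[C:4](C)(/[CH:9]=[CH:7]/c1cccnc1)[S:2][C:5]#[N:6]>>C[C:4](C)=[CH:9][C@@H:7](c1cccnc1)[N:6]=[C:5]=[S:2]`. N6-C7 forms and S2-C4 breaks. C4-C9 rises to a double bond, C9-C7 drops to a single bond, C5-N6 drops from a triple to a double bond, and C5-S2 rises to a double bond. At the transition state the reacting atoms form a ring of six atoms. As drawn, from left to right, this step is a [3,3]-sigmatropic rearrangement of an allylic cyanate or thiocyanate to an isocyanate or isothiocyanate.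

The forecaster reasoned that S2-C4 should break easily at the tertiary carbon C4. It reasoned that the pyridine ring on C7 should help stabilize a polarized transition state. The forecaster argued that the trisubstituted alkene at C4-C9 should be more stable than the disubstituted one, and that the conjugation lost at C7 should offset part of this gain. The forecaster thought that the new bond to C7 should be stronger than S2-C4, and that the isothiocyanate should be the more stable heterocumulene. From these points one would expect a barrier set by the partial bonding in the six-atom array and a reaction that releases energy.

For the numbers that follow, unless something else is named, an energy here is an electronic energy at ωB97M-V/def2-TZVP on geometries from B3LYP-D3(BJ)/def2-SVP in the gas phase and a barrier is counted from the reactant at its lowest located minimum. The calculation gives this saddle point a 23.1 kcal/mol barrier above the reactant at its lowest located minimum, in electronic energy at ωB97M-V/def2-TZVP//B3LYP-D3(BJ)/def2-SVP in the gas phase. The blind forecast of 25.0 kcal/mol for the barrier in electronic energy above the reactant at its lowest located minimum at ωB97M-V/def2-TZVP//B3LYP-D3(BJ)/def2-SVP in the gas phase proved 1.9 kcal/mol too high, which counts as a hit.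

The first correction brings a 22.4 kcal/mol barrier above the reactant at its lowest located minimum, in electronic energy with zero-point energy at ωB97M-V/def2-TZVP//B3LYP-D3(BJ)/def2-SVP in the gas phase. The next kind of energy brings a 22.3 kcal/mol barrier above the reactant at its lowest located minimum, in enthalpy at ωB97M-V/def2-TZVP//B3LYP-D3(BJ)/def2-SVP in the gas phase. Next comes a 22.6 kcal/mol barrier above the reactant at its lowest located minimum, in free energy (harmonic, 1 atm) at ωB97M-V/def2-TZVP//B3LYP-D3(BJ)/def2-SVP in the gas phase. The treatment of the low modes brings a 22.3 kcal/mol barrier above the reactant at its lowest located minimum, in free energy (low modes after Grimme, 1 atm) at ωB97M-V/def2-TZVP//B3LYP-D3(BJ)/def2-SVP in the gas phase. The standard state of a free energy names the reference pressure or concentration at which each dissolved species is counted. On the concentration reference, the harmonic treatment brings a 22.6 kcal/mol barrier above the reactant at its lowest located minimum, in free energy (harmonic, 1 M) at ωB97M-V/def2-TZVP//B3LYP-D3(BJ)/def2-SVP in the gas phase. Its low-mode counterpart brings a 22.3 kcal/mol barrier above the reactant at its lowest located minimum, in free energy (low modes after Grimme, 1 M) at ωB97M-V/def2-TZVP//B3LYP-D3(BJ)/def2-SVP in the gas phase.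

The next variable is the method applied to fixed structures. Keeping the structures of the saddle point and of the minima on both sides as B3LYP-D3(BJ)/def2-SVP gave them, the barrier in electronic energy above the reactant at its lowest located minimum in the gas phase is 14.1 kcal/mol at B3LYP-D3(BJ)/def2-SVP, 14.3 kcal/mol at B3LYP-D3(BJ)/def2-TZVP, 22.0 kcal/mol at M06-2X/6-311+G(d,p), 22.0 kcal/mol at M06-2X/6-31G(d) and 23.1 kcal/mol at ωB97M-V/def2-TZVP. Set against the geometry's own level, going from B3LYP-D3(BJ)/def2-SVP to B3LYP-D3(BJ)/def2-TZVP//B3LYP-D3(BJ)/def2-SVP, in electronic energy in the gas phase, moves the barrier, counted from the reactant at its lowest located minimum, by 0.2 kcal/mol: the two values count as about the same. Next, going from B3LYP-D3(BJ)/def2-SVP to M06-2X/6-311+G(d,p)//B3LYP-D3(BJ)/def2-SVP, in electronic energy in the gas phase, raises the barrier, counted from the reactant at its lowest located minimum, by 7.9 kcal/mol. Then, going from B3LYP-D3(BJ)/def2-SVP to M06-2X/6-31G(d)//B3LYP-D3(BJ)/def2-SVP, in electronic energy in the gas phase, raises the barrier, counted from the reactant at its lowest located minimum, by 7.9 kcal/mol.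

The step leads to a reaction energy that comes to -1.6 kcal/mol between the minima at the two ends of the path, in electronic energy at ωB97M-V/def2-TZVP//B3LYP-D3(BJ)/def2-SVP in the gas phase. Its two ends show a reaction energy that comes to -1.6 kcal/mol between the reactant and the product, each at its lowest located minimum, in electronic energy at ωB97M-V/def2-TZVP//B3LYP-D3(BJ)/def2-SVP in the gas phase. The geometry's own level gives a reaction energy that comes to -7.8 kcal/mol between the minima at the two ends of the path, in electronic energy at B3LYP-D3(BJ)/def2-SVP in the gas phase. The blind forecast of -10.0 kcal/mol for the reaction energy in electronic energy between the reactant and the product, each at its lowest located minimum at ωB97M-V/def2-TZVP//B3LYP-D3(BJ)/def2-SVP in the gas phase proved 8.4 kcal/mol too low.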